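`C/[N:9]=[CH:4]/[O:7][C:3](=O)c1cccc(F)c1`

Look at the groups around the reacting atoms: a methyl group on N9, a lone hydrogen on C4, and a fluorinated benzene ring on the carbonyl carbon C3, all in this drawing: `C/[N:9]=[CH:4]/[O:7][C:3](=O)c1cccc(F)c1>>C[N:9]([CH:4]=[O:7])[C:3](=O)c1cccc(F)c1`. As drawn, from left to right, this step is a Mumm rearrangement.

On the left, C4 has three partners: the hydrogen, N9 through a double bond, and O7 through a single bond. O7 is the link to the acyl part of the molecule. On its other side it is bonded to C3, which carries a double-bonded oxygen without a label and the aromatic ring. That ring has six carbons, and its fluorine stands meta to the ring carbon bearing C3. N9 carries the methyl group and the double bond to C4, and it has no bond to C3 on this side of the arrow. O7 and N9 are both attached to C4.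

The changes all lie among C3, O7, C4 and N9. The N9-C3 bond forms and the O7-C3 bond breaks, so the acyl group changes its point of attachment from oxygen to nitrogen. The C4-O7 bond rises to a double bond, and the C4-N9 bond drops to a single bond. The aromatic ring, the methyl group, the hydrogen on C4 and the carbonyl oxygen on C3 stay where they are drawn, and no atom enters or leaves.

What is new on the right is a nitrogen with three carbons on it: N9 bears the methyl group, C4, now a formyl carbon, and C3, so that two carbonyl groups share one nitrogen.

Electronic energies in the gas phase, barriers from the reactant at its lowest located minimum; both levels on geometries from B3LYP-D3(BJ)/def2-SVP. From M06-2X/def2-TZVP to ωB97M-V/def2-TZVP this step's barrier goes from 27.2 kcal/mol to 24.3 kcal/mol: by -2.9 kcal/mol. The 96 steps of its class computed alike show -2.5 kcal/mol in the median for that change, eight of ten between -2.9 kcal/mol and -2.1 kcal/mol: this step lies at the lower edge of that span. A next step of this class computed alike: its barrier at M06-2X/def2-TZVP plus the class's median, give or take 0.4 kcal/mol, is what to expect at ωB97M-V/def2-TZVP: it held in eight of ten or more of these steps. For this step too the sum came within the allowance: 24.7 kcal/mol, 0.4 kcal/mol from its barrier at ωB97M-V/def2-TZVP; taken as it is, the barrier at M06-2X/def2-TZVP misses that at ωB97M-V/def2-TZVP by 2.9 kcal/mol; this step is one of the 96 steps counted.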